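I begin with the bonds in `C[c:5]1[n:11][cH:1][cH:7][n:4][n:8]1.C=CC[CH:2]=[CH2:10]>>C=CC[C@H:2]1[C@@:5]2(C)[N:11]=[CH:1][C@H:7]([N:4]=[N:8]2)[CH2:10]1`. Two new bonds form: C5-C2 and C7-C10. C2-C10 drops to a single bond. In the ring of `C[c:5]1[n:11][cH:1][cH:7][n:4][n:8]1`, C5-N8, N4-C7, C5-N11 and C1-C7 each drop to a single bond. N8-N4 rises to a double bond, and so does N11-C1. No bond breaks outright. C5 and C7 are now linked by three bridges of two atoms each: N11-C1, N8-N4 and C2-C10. The other carbon-carbon double bond of `C=CCC=C` stays as drawn.

The step drawn here, read from left to right, is a Diels-Alder reaction of an azine with an alkene.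

Now the open questions. How high is this step? Which barrier do I mean? How far does the number move when I change the kind of energy? How far does it move when I change the level on the same geometries?

I fix the convention. What follows is electronic energy at ωB97M-V/def2-TZVP on geometries from B3LYP-D3(BJ)/def2-SVP in the gas phase wherever nothing else is named, with each barrier counted from the separated molecules. I start from the bare number: the calculation places this saddle point at a 20.6 kcal/mol barrier in electronic energy above the separated molecules at ωB97M-V/def2-TZVP//B3LYP-D3(BJ)/def2-SVP in the gas phase.

Now I go through the kinds of energy. With the zero-point term I write down a 22.4 kcal/mol barrier in electronic energy with zero-point energy above the separated molecules at ωB97M-V/def2-TZVP//B3LYP-D3(BJ)/def2-SVP in the gas phase. Going from electronic energy to electronic energy with zero-point energy at B3LYP-D3(BJ)/def2-SVP in the gas phase raises the barrier, counted from the separated molecules, by 1.9 kcal/mol. Enthalpy is next, and the step has a 21.5 kcal/mol barrier in enthalpy above the separated molecules at ωB97M-V/def2-TZVP//B3LYP-D3(BJ)/def2-SVP in the gas phase. Going from electronic energy to enthalpy at B3LYP-D3(BJ)/def2-SVP in the gas phase moves the barrier, counted from the separated molecules, by 0.9 kcal/mol, which counts as about the same.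

The free energy of activation is the Gibbs energy of the saddle point minus that of the reactants in their standard state. With the harmonic treatment, the step has a 35.7 kcal/mol barrier in free energy (harmonic, 1 atm) above the separated molecules at ωB97M-V/def2-TZVP//B3LYP-D3(BJ)/def2-SVP in the gas phase. I swap the treatment of the low modes, and the saddle point stands at a 36.0 kcal/mol barrier in free energy (low modes after Grimme, 1 atm) above the separated molecules at ωB97M-V/def2-TZVP//B3LYP-D3(BJ)/def2-SVP in the gas phase.

The standard state comes next. I keep the harmonic treatment and note a 33.8 kcal/mol barrier in free energy (harmonic, 1 M) above the separated molecules at ωB97M-V/def2-TZVP//B3LYP-D3(BJ)/def2-SVP in the gas phase. I return to the other treatment of the low modes and note a 34.1 kcal/mol barrier in free energy (low modes after Grimme, 1 M) above the separated molecules at ωB97M-V/def2-TZVP//B3LYP-D3(BJ)/def2-SVP in the gas phase.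

That finishes the kinds of energy. I go back to bare electronic energy, keep the geometries and change only the level. The barrier in electronic energy above the separated molecules in the gas phase, always with the saddle point and the minima on both sides as optimised at B3LYP-D3(BJ)/def2-SVP, comes to 16.7 kcal/mol at B3LYP-D3(BJ)/def2-SVP, 16.1 kcal/mol at B3LYP-D3(BJ)/6-31G(d), 16.3 kcal/mol at PBE0-D3(BJ)/def2-TZVP and 20.6 kcal/mol at ωB97M-V/def2-TZVP. I take the two shifts one at a time. Going from B3LYP-D3(BJ)/def2-SVP to B3LYP-D3(BJ)/6-31G(d)//B3LYP-D3(BJ)/def2-SVP, in electronic energy in the gas phase, moves the barrier, counted from the separated molecules, by 0.6 kcal/mol, which counts as about the same. Going from B3LYP-D3(BJ)/def2-SVP to PBE0-D3(BJ)/def2-TZVP//B3LYP-D3(BJ)/def2-SVP, in electronic energy in the gas phase, moves the barrier, counted from the separated molecules, by 0.5 kcal/mol, which counts as about the same.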